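`C[Si](C)(C)C(=C\F)/[CH:4]=[CH:2]\[CH:3]=[CH:6]/[CH3:9]`

Exam question: follow the hydrogen H9 through the step `C[Si](C)(C)C(=C\F)/[CH:4]=[CH:2]\[CH:3]=[CH:6]/[CH3:9]>>C[Si](C)(C)/C(=C\F)[CH2:4]/[CH:2]=[CH:3]\[CH:6]=[CH2:9]` and state the height of its barrier.

H9-C4 has to be made and H9-C9 has to be broken. The step drawn here, read from left to right, is a [1,5]-sigmatropic hydrogen shift. The named atoms form an open chain, C9, C6, C3, C2, C4, and H9 passes from one end of that chain to the other. C9 begins as a methyl carbon on C6, and C4 begins as an alkene carbon bearing one hydrogen. In the drawn product C4 carries two hydrogens and has only single bonds, while C9 is the methylene end of a terminal alkene. The double bonds move along the chain as well: C9-C6 rises to a double bond and C3-C2 rises to a double bond, while C6-C3 drops to a single bond and C2-C4 drops to a single bond. The alkene carbon joined to C4 carries the trimethylsilyl group, and the other carbon of that alkene carries fluorine; both stay outside the drawn bond changes. What the drawing leaves open is the height of the barrier, the place of the transition state and the timing of H9-C4 against H9-C9.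

Two conventions hold from here on. Barriers are counted from the minimum at the reactant end of the path; unless something else is named they are given in electronic energy, in the gas phase, at B3LYP-D3(BJ)/def2-SVP. By bond order is meant the Wiberg bond order in the IAO basis.

The atoms to watch are H9, C4 and C9. In the calculation, at 25% of the stretch of the path in which the bonds change the electronic energy at B3LYP-D3(BJ)/def2-SVP in the gas phase is 24.6 kcal/mol above the minimum at the reactant end of the path, with H9-C4 at 1.86 Å (bond order 0.10), H9-C9 at 1.13 Å (0.83).

Where does the transition state lie? The transition state lies at 52% of the stretch of the path in which the bonds change. The climb to that saddle point comes out as a barrier of 35.8 kcal/mol in electronic energy above the minimum at the reactant end of the path at B3LYP-D3(BJ)/def2-SVP in the gas phase. Beside it stands a barrier of 39.3 kcal/mol in electronic energy above the minimum at the reactant end of the path at ωB97M-V/def2-TZVP//B3LYP-D3(BJ)/def2-SVP in the gas phase. How far have the bond changes come there? Judged by how far the bond changes have come at the transition state, 50% on average (under 40% early, over 60% late), the transition state is central; the per cent of the stretch says where it lies on the way, which is another measure. Which of H9-C9 and H9-C4 has come further at that point? H9-C9 and H9-C4 are about equally far along at the transition state.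

Do these two bonds change together or one after the other? Along the path H9-C9 and H9-C4 change together. At what share of the stretch is each of these bonds half changed? H9-C9 is half changed at 51% of the stretch of the path in which the bonds change, and H9-C4 is half changed at 53% of that stretch. The path has a single stage.

Look again at H9-C4 and H9-C9. At 99% of the stretch of the path in which the bonds change the electronic energy at B3LYP-D3(BJ)/def2-SVP in the gas phase is 16.5 kcal/mol above the minimum at the reactant end of the path, with H9-C4 at 1.11 Å (bond order 0.87), H9-C9 at 2.04 Å (0.05). The point at 99% of that stretch is not the path's end: its energy stands 11.7 kcal/mol above the minimum at the product end of the path. The step has a 4.8 kcal/mol reaction energy in electronic energy between the minima at the two ends of the path at B3LYP-D3(BJ)/def2-SVP in the gas phase.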